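How high is the barrier when an iridium complex hands a hydride and a proton to a furan aldehyde? Here is the step, with the aldehyde partner and the metal partner written together. `CO[C@H]1C[C@@H](OCc2ccc([CH:6]=[O:7])o2)O[C@@H]1[C@@H](C)[OH:4].[IrH+:3]<-1<-2<-3<-45(<-[NH:1](C)CC[O:2]5)<-[cH]5[cH]4[cH]1[cH]3[cH-]25>>CO[C@H]1C[C@@H](OCc2ccc([CH2:6][OH:7])o2)O[C@@H]1[C@@H](C)[OH:4].[Ir+:3]1<-2<-3<-4<-5([O:2]CC[N:1]1C)<-[cH]1[cH]5[cH]4[cH]2[cH-]13`

The neural network potential OrbMol v2 provided structures and energies. Take the organic partner first. C6 and O7 make up the aldehyde group, and C6 sits on a furan ring. Another carbon of that furan carries a methylene, linked through an oxygen to a saturated ring with an oxygen in it. That saturated ring also bears a methoxy group and a hydroxyethyl side chain, and H4 is the hydroxyl hydrogen of that chain.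

Now the metal partner. In the starting complex Ir3 carries cyclopentadienyl and an amino alkoxide. N1 carries a methyl group and H1, an ethylene bridge ties N1 to O2, and H3 sits directly on Ir3. The whole is neutral, as the charges drawn on the metal and on its ring cancel. At the start and at the end the two drawn molecules form one complex. In the end structure the furan carries a hydroxymethyl group, and N1 has kept its methyl group and its bridge. As drawn, C6-H3 and O7-H1 form while Ir3-H3 and N1-H1 break. As drawn, the step is a transfer of two hydrogens, one from iridium and one from nitrogen, to a carbonyl group.

The drawing leaves several things open. Do the two hydrogens travel in step, or does one run ahead? Does the hydride keep a link to Ir3 at the top? How does the furan sit against the ring on the metal? Does H4 keep its contact with O2?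

First, the atoms that leave. Ir3-H3 is 1.59 Å at the outset and 1.85 Å at the top, and at the outset N1-H1 is 1.02 Å, at the top 1.24 Å. Then the atoms that arrive. C6-H3 goes from 1.24 Å at the top to 1.09 Å at the finish, and at the finish O7-H1 stands at 0.97 Å. The saddle-point length of O7-H1 is left out, as the method fixes it less well. Putting the two hydrogens together gives the picture of the saddle. At the transition state the hydride lies nearer to carbon than to the metal but still bridges both, and the proton is on the move. The angle Ir3-H3-C6 measures 137° at the top. The old carbonyl link follows along. At the outset O7-C6 is 1.22 Å, at the top 1.32 Å, at the finish 1.41 Å. Now the chelate on the metal. Ir3-N1 is 2.14 Å at the outset, 2.09 Å at the top and 1.93 Å at the finish, and Ir3-O2 comes to 2.02 Å at the top, against 2.06 Å at the outset and 1.99 Å at the finish. Back to the open questions. In the arrangement computed, the aromatic ring on C6 points away from the ring ligand of Ir3. H4···O2 is 1.7 Å at the outset, 1.8 Å at the top and 1.8 Å at the finish.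

Now the cost. OrbMol v2 was fitted to ωB97M-V/def2-TZVPD, and a small network trained at this level on like steps corrected the electronic energies. The electronic energies include no zero-point energy, while a hydrogen moves in this step. Counting starts at the starting minimum, in gas-phase electronic energy. The step has to clear a barrier of 24.5 kcal/mol. The barrier counts from one arrangement and conformer of the partners, and a lower one may exist. Counted from the start, the final form is 4.5 kcal/mol higher. The final complex then sits under a return barrier of 20.0 kcal/mol.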